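Start with the groups on the reacting atoms in `O=c1o[cH:2][c:9](C(F)(F)F)[cH:1][cH:4]1.C[C:7]#[C:6]Br>>C[C:7]1=[C:6](Br)[C@@H:4]2C(=O)O[C@H:2]1[C:9](C(F)(F)F)=[CH:1]2`. C2 carries the ring oxygen, and its neighbour C9 carries the trifluoromethyl group. C4 sits next to the carbonyl carbon, and C1 lies between C4 and C9. On the alkyne, C7 carries the methyl group and C6 carries the bromine. The drawing asks for two new bonds: C4-C6 forms and C2-C7 forms. In the ring, C4-C1 and C9-C2 drop to single bonds, and C1-C9 rises to a double bond, while in the alkyne C6-C7 drops from a triple to a double bond.

The step drawn here, read from left to right, is a Diels-Alder reaction of a 2-pyrone with an alkyne.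

From the structures one would expect the pyrone ring to be a stabilised diene that should give up its delocalisation at a cost. The forecaster reasoned that methyl and bromine would do little to activate the alkyne. It expected only a weak orbital match with the diene. It also expected a price for bending the linear alkyne. On the energy of the step, the forecaster reasoned that two new sigma bonds replacing two pi bonds should make the step clearly downhill. It expected the lost ring stabilisation and the bridged framework to make the release smaller than in a simple diene and alkene case.

Now for the figures a chemist would want. Unless something else is named, an energy here is an electronic energy at ωB97M-V/def2-TZVP on geometries from B3LYP-D3(BJ)/def2-SVP in the gas phase, and a barrier is counted from the separated molecules. For the climb from the two reagents, the calculation finds a 24.1 kcal/mol barrier in electronic energy above the separated molecules at ωB97M-V/def2-TZVP//B3LYP-D3(BJ)/def2-SVP in the gas phase. The blind forecast of 27.0 kcal/mol for the barrier in electronic energy above the separated molecules at ωB97M-V/def2-TZVP//B3LYP-D3(BJ)/def2-SVP in the gas phase lies 2.9 kcal/mol over the calculated value.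

That is the bare electronic figure, and the same saddle point can be quoted in other kinds of energy. Next comes a 25.0 kcal/mol barrier in electronic energy with zero-point energy above the separated molecules at ωB97M-V/def2-TZVP//B3LYP-D3(BJ)/def2-SVP in the gas phase. Thermal terms bring us to a 24.5 kcal/mol barrier in enthalpy above the separated molecules at ωB97M-V/def2-TZVP//B3LYP-D3(BJ)/def2-SVP in the gas phase.

The quantity that goes into a rate is the heat of activation minus temperature times the entropy of activation.

The first value of this kind is a 37.1 kcal/mol barrier in free energy (harmonic, 1 atm) above the separated molecules at ωB97M-V/def2-TZVP//B3LYP-D3(BJ)/def2-SVP in the gas phase. A different handling of the low modes leads to a 37.8 kcal/mol barrier in free energy (low modes after Grimme, 1 atm) above the separated molecules at ωB97M-V/def2-TZVP//B3LYP-D3(BJ)/def2-SVP in the gas phase. Changing the standard state gives a 35.2 kcal/mol barrier in free energy (harmonic, 1 M) above the separated molecules at ωB97M-V/def2-TZVP//B3LYP-D3(BJ)/def2-SVP in the gas phase. With both changes in place, the figure is a 35.9 kcal/mol barrier in free energy (low modes after Grimme, 1 M) above the separated molecules at ωB97M-V/def2-TZVP//B3LYP-D3(BJ)/def2-SVP in the gas phase.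

Where does the count start? The two molecules can also be taken as a pair already sitting side by side. From that zero, the saddle point stands at a 28.8 kcal/mol barrier in electronic energy above the complex of the two partners at ωB97M-V/def2-TZVP//B3LYP-D3(BJ)/def2-SVP in the gas phase. The matching value with the low modes treated as before is a 30.9 kcal/mol barrier in free energy (low modes after Grimme, 1 atm) above the complex of the two partners at ωB97M-V/def2-TZVP//B3LYP-D3(BJ)/def2-SVP in the gas phase.

Last, where the step leads. The path ends with a -40.6 kcal/mol reaction energy in electronic energy between the minima at the two ends of the path at ωB97M-V/def2-TZVP//B3LYP-D3(BJ)/def2-SVP in the gas phase. The geometry method gives a -36.3 kcal/mol reaction energy in electronic energy between the minima at the two ends of the path at B3LYP-D3(BJ)/def2-SVP in the gas phase. The free molecules show a -45.2 kcal/mol reaction energy in electronic energy between the separate, relaxed molecules of the two sides at ωB97M-V/def2-TZVP//B3LYP-D3(BJ)/def2-SVP in the gas phase. The blind forecast of -21.0 kcal/mol for the reaction energy in electronic energy between the separate, relaxed molecules of the two sides at ωB97M-V/def2-TZVP//B3LYP-D3(BJ)/def2-SVP in the gas phase lies 24.2 kcal/mol over the calculated value.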